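The bonds that have to be made and broken in `c1ccc([C:7]2=[CH:8][C@@H:3]3O[C@H:4]2[CH:1]=[CH:9]3)nc1>>[CH:9]#[CH:1].c1ccc(-[c:7]2[cH:4]o[cH:3][cH:8]2)nc1` can be read off the labels. C4-C1 and C3-C9 break, and no new link between two atoms forms anywhere. The other changes are changes of order: C9-C1 rises to a triple bond, C4-C7 and C8-C3 gain double-bond character, and C7-C8 drops to a single bond.

The reactant is a bicycle. Its six-membered carbon ring runs C3, C8, C7, C4, C1, C9, and an oxygen atom bridges C3 and C4, which gives two five-membered rings that share that oxygen and both bridgeheads. C7-C8 and C9-C1 are the two double bonds of the drawing. C7 carries a six-membered ring that holds one nitrogen atom, joined through the ring carbon next to that nitrogen, while C1, C3, C4, C8 and C9 each carry one hydrogen.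

Now cut the two bonds. C1 and C9 leave as ethyne, each with its hydrogen. What stays behind is the five-membered ring of the oxygen, C3, C8, C7 and C4, now a furan, with the nitrogen ring on C7 between C4 and C8. The oxygen keeps both of its bonds, and the nitrogen ring has no bond among the changes.

The drawn electron pairs balance: the pair of C4-C1 ends up between C4 and C7, the double-bond pair of C7-C8 ends up between C8 and C3, and the pair of C3-C9 ends up between C9 and C1. No hydrogen moves, no atom carries a formal charge on either side, and the stereocentres at C3 and C4 are gone in the furan. One neutral molecule gives two neutral molecules. How high is the saddle point between the bicycle and this pair of products?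

No structure was relaxed in a solvent: each number there rests on single points at the gas-phase geometries and is set against the gas phase; energies are electronic, at B3LYP-D3(BJ)/def2-SVP, the barrier counted from the minimum at the reactant end of the path; 0.5 kcal/mol or less counts as about the same. For this loss of ethyne from the bicycle, the calculation finds a barrier of 36.6 kcal/mol in the gas phase. Acetonitrile raises the barrier by 0.3 kcal/mol in the conductor-like model and raises it by 1.2 kcal/mol in SMD: the first counts as about the same as in the gas phase. Toluene raises the barrier by 0.2 kcal/mol in the conductor-like model and raises it by 1.6 kcal/mol in SMD: the first counts as about the same as in the gas phase. Acetonitrile and toluene leave the barrier about where the other does, 0.1 kcal/mol apart, both in the conductor-like model. Charges are IAO charges. The labelled atoms are the carbons C1, C3, C4, C7, C8 and C9 of the bicycle as drawn, and at them C4-C1 and C3-C9 break, C4-C7 and C8-C3 gain double-bond character, C9-C1 rises to a triple bond and C7-C8 drops to a single bond. Signs aside, the labelled atoms bear 0.13 e more charge at the transition state than at the reactant end of the path. In every 100 steps computed alike whose labelled atoms bear over 0.10 e more charge, signs aside, at the transition state, acetonitrile in the conductor-like model lowers the barrier in 64, raises it in 15 and leaves it about the same in 21: this step belongs to the 21 with about the same barrier; in SMD acetonitrile raises this step's barrier.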